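Which bonds have to be made and broken in `N#Cc1ccc([C:5]#[N+:6][CH2-:7])cc1.CC[C:4](C(F)(F)F)=[O:9]>>CC[C@:4]1(C(F)(F)F)[C:5](c2ccc(C#N)cc2)=[N:6][CH2:7][O:9]1`? C5-C4 and C7-O9 have to be made, and no bond is drawn as breaking outright. The step drawn here, read from left to right, is a 1,3-dipolar cycloaddition of a nitrile ylide to a carbonyl group.

What do you start from on the left? The first molecule is the ylide. C5 carries a benzene ring with a cyano group para to it, and C5 is triply bonded to N6, which bears the formal plus charge. N6 is joined to C7, a methylene end with the formal minus charge. And the partner? It is a ketone: C4 is its carbonyl carbon, double-bonded to O9, and it carries an ethyl group and a trifluoromethyl group.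

What stands on the right? You have one molecule with no formal charges, and it contains a five-membered ring with one oxygen and one nitrogen in it. Read round it and you meet C4, C5, N6, C7, O9 and then C4 again. The new bond C5-C4 joins the former carbonyl carbon to the former ylide carbon, and the new bond C7-O9 joins the methylene end to the ketone oxygen. C4-O9 drops to a single bond. C5 and N6 now share a double bond, where the ylide has a triple bond. What sits at the reacting atoms? C4 bears the ethyl group, the trifluoromethyl group, O9 and C5, and it is drawn with a defined configuration. C5 bears the cyanophenyl ring, and C7 is a methylene group between N6 and O9.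

Electronic energies in the gas phase are used throughout; one set of geometries, optimised at B3LYP-D3(BJ)/def2-SVP, serves both levels; by reaction energy is meant the difference between the separate, relaxed molecules of the two sides. At M06-2X/def2-TZVP this step's reaction energy is -62.3 kcal/mol; at ωB97M-V/def2-TZVP it is -64.6 kcal/mol, a shift of -2.3 kcal/mol. Within the class, over 66 counted steps, shifts run from -2.2 kcal/mol to -1.0 kcal/mol in eight cases of ten, with a median of -1.6 kcal/mol; this step is not among those counted; it lies under that span. Given a further step of the class, its reaction energy at M06-2X/def2-TZVP less 1.6 kcal/mol stands for the one at ωB97M-V/def2-TZVP; 0.6 kcal/mol is the margin, as far as that span reaches from the median; the margin is on the shift between the two levels alone, not on how accurate either level is. This step by the rule: -62.3 kcal/mol less 1.6 kcal/mol comes to -63.9 kcal/mol; the calculation at ωB97M-V/def2-TZVP has -64.6 kcal/mol; the two values lie 0.7 kcal/mol apart, outside the margin; taken over unchanged, the value at M06-2X/def2-TZVP would lie 2.3 kcal/mol from the one at ωB97M-V/def2-TZVP.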